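`C[S:5][O:4][C@@H:6](C)[C:7]#[C:1]c1c(F)c(F)c(F)c(F)c1F`

What does "the barrier" of this step mean, and how high is it?

Begin with the groups on the reacting atoms. C6 carries a methyl group and a hydrogen and is bonded to O4. O4 is bonded to S5, which carries a methyl group. C7 and C1 are the two alkyne carbons, C7 is bonded to C6, and C1 carries the pentafluorophenyl ring. The reaction as drawn is `C[S:5][O:4][C@@H:6](C)[C:7]#[C:1]c1c(F)c(F)c(F)c(F)c1F>>C[S@@:5](=[O:4])[C:1](c1c(F)c(F)c(F)c(F)c1F)=[C:7]=[CH:6]C`.

The step drawn here, read from left to right, is a [2,3]-sigmatropic rearrangement of a propargylic sulfenate to an allenyl sulfoxide.

In the drawing, a new bond C1-S5 forms and C6-O4 breaks. C7-C6 rises to a double bond, O4-S5 rises to a double bond, and C1-C7 drops from a triple to a double bond. At the transition state the reacting atoms form a ring of five atoms.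

The forecaster pictured a single cyclic transition state with no intermediate. It reasoned that the pentafluorophenyl ring would make C1 well suited to receive sulfur. The forecaster thought the methyl on C6 would stabilise the partial positive character at the carbon losing oxygen. Bending the linear triple bond should cost a little, yet the forecaster expected the step to run easily under mild conditions. The forecaster argued that trading a weak sulfur-oxygen single bond and a carbon-oxygen single bond for a strong sulfoxide bond and a carbon-sulfur bond would be strongly favourable. It expected a clearly downhill step in electronic energy.

Now for the energies. Unless the sentence names something else, read every energy as electronic energy at ωB97M-V/def2-TZVP on geometries from B3LYP-D3(BJ)/def2-SVP in the gas phase and every barrier as measured from the reactant at its lowest located minimum. The calculation places the saddle point at a barrier of 23.9 kcal/mol in electronic energy above the reactant at its lowest located minimum at ωB97M-V/def2-TZVP//B3LYP-D3(BJ)/def2-SVP in the gas phase. The blind forecast of 18.0 kcal/mol for the barrier in electronic energy above the reactant at its lowest located minimum at ωB97M-V/def2-TZVP//B3LYP-D3(BJ)/def2-SVP in the gas phase was 5.9 kcal/mol too low.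

That is one number for one saddle point, and others stand beside it. With zero-point energy included, the count comes to a barrier of 22.5 kcal/mol in electronic energy with zero-point energy above the reactant at its lowest located minimum at ωB97M-V/def2-TZVP//B3LYP-D3(BJ)/def2-SVP in the gas phase. Enthalpy comes next, with a barrier of 22.1 kcal/mol in enthalpy above the reactant at its lowest located minimum at ωB97M-V/def2-TZVP//B3LYP-D3(BJ)/def2-SVP in the gas phase. Free energy then shows a barrier of 24.3 kcal/mol in free energy (harmonic, 1 atm) above the reactant at its lowest located minimum at ωB97M-V/def2-TZVP//B3LYP-D3(BJ)/def2-SVP in the gas phase.

The treatment of low modes after Grimme lets each vibration's entropy lie between that of a harmonic oscillator and that of a free rotor, closer to the rotor the softer the vibration, while zero-point energy and enthalpy stay harmonic. That treatment yields a barrier of 23.3 kcal/mol in free energy (low modes after Grimme, 1 atm) above the reactant at its lowest located minimum at ωB97M-V/def2-TZVP//B3LYP-D3(BJ)/def2-SVP in the gas phase. A change of standard state brings a barrier of 24.3 kcal/mol in free energy (harmonic, 1 M) above the reactant at its lowest located minimum at ωB97M-V/def2-TZVP//B3LYP-D3(BJ)/def2-SVP in the gas phase and, with the low modes after Grimme, a barrier of 23.3 kcal/mol in free energy (low modes after Grimme, 1 M) above the reactant at its lowest located minimum at ωB97M-V/def2-TZVP//B3LYP-D3(BJ)/def2-SVP in the gas phase.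

The count can also start elsewhere, and the calculation then has a barrier of 23.9 kcal/mol in electronic energy above the minimum at the reactant end of the path at ωB97M-V/def2-TZVP//B3LYP-D3(BJ)/def2-SVP in the gas phase.

Now to where the step leads. The path ends with a reaction energy of 1.5 kcal/mol in electronic energy between the minima at the two ends of the path at ωB97M-V/def2-TZVP//B3LYP-D3(BJ)/def2-SVP in the gas phase. Its two ends also show a reaction energy of 10.2 kcal/mol in electronic energy between the minima at the two ends of the path at B3LYP-D3(BJ)/def2-SVP in the gas phase. Reactant and product stand at a reaction energy of 0.0 kcal/mol in electronic energy between the reactant and the product, each at its lowest located minimum at ωB97M-V/def2-TZVP//B3LYP-D3(BJ)/def2-SVP in the gas phase. The blind forecast of -23.0 kcal/mol for the reaction energy in electronic energy between the reactant and the product, each at its lowest located minimum at ωB97M-V/def2-TZVP//B3LYP-D3(BJ)/def2-SVP in the gas phase was 23.0 kcal/mol too low. By experiment this kind of rearrangement runs downhill, even where a calculation makes it uphill: in solution, propargylic sulfenates as a rule turn wholly into the allenyl sulfoxides.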